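On seeing `C[C:7](C)(C)[N+:3](C)(N)[O-:4]` beside `C[N:3](N)[O:4][C:7](C)(C)C`, the forecaster thought of a shift of the tert-butyl group from one atom to its neighbour. The drawn structures say this much to anyone: C7 carries three methyl groups and is bonded to N3, which bears the formal positive charge, a methyl group and an amino group. O4 bears the formal negative charge and is bonded to N3. In the product C7 is bonded to O4. The labelled reaction is `C[C:7](C)(C)[N+:3](C)(N)[O-:4]>>C[C:7](C)(C)[O:4][N:3](C)N`.

What would have to be known to put a height on this step? The forecaster reasoned that the link between nitrogen and oxygen would stay intact, so that the migrating carbon would bridge the two atoms in a three-membered arrangement. It reasoned that such an arrangement should be costly. It also thought that a tertiary carbon could take up positive charge and that this should ease the cost. The barrier was guessed from the balance of these two thoughts.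

How long would the two partial bonds be? The forecaster argued that the bridged frame should force both of them to be long. It expected the breaking bond to be the longer of the two by a slight margin. Where along the way would the saddle point lie? The forecaster judged that the bridged geometry should keep it balanced, and it guessed a central position.

Now the geometry, one bond at a time. What does the breaking bond start from? The optimised reactant has a C7-N3 distance of 1.59 Å at the reactant end of the path. At the saddle point the calculation finds a C7-N3 distance of 2.03 Å at the transition state. On this length, the forecast of 2.10 Å for C7-N3 is 0.07 Å longer than the calculated value and counts as a hit.

The other bond is judged against its end value. In the product the structure shows a C7-O4 distance of 1.44 Å at the product end of the path, and the saddle point has a C7-O4 distance of 2.06 Å at the transition state. The forecast of 2.00 Å for C7-O4 is 0.06 Å shorter than the calculated value and counts as a hit. Is this stationary point a true saddle? It carries a single imaginary frequency of 626i cm-1.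

Lengths alone do not tell how much bonding is left, and for that a convention is needed: the bond orders are of Wiberg's kind, in the IAO basis and the charges are IAO charges, at B3LYP-D3(BJ)/def2-SVP. The computed structure shows C7-N3 with a bond order of 0.35 at the transition state and C7-O4 with a bond order of 0.30. Set against their whole change, C7-N3 stands at 58% of its change in bond order, and C7-O4 stands at 27% of its change in bond order. For the pair, the two forming and breaking bonds have made 43% of their change in bond order on average. As to where the saddle point lies, the blind forecast that the transition state would be central holds: the saddle point is central.

How high is it? An energy needs its convention before it means anything: unless something else is named, an energy here is an electronic energy at ωB97M-V/def2-TZVP on geometries from B3LYP-D3(BJ)/def2-SVP in the gas phase, and a barrier is counted from the minimum at the reactant end of the path. The end points are separated by a -16.0 kcal/mol reaction energy in electronic energy between the minima at the two ends of the path at ωB97M-V/def2-TZVP//B3LYP-D3(BJ)/def2-SVP in the gas phase. The climb to the saddle point comes out as a 58.4 kcal/mol barrier in electronic energy above the minimum at the reactant end of the path at ωB97M-V/def2-TZVP//B3LYP-D3(BJ)/def2-SVP in the gas phase. Concerning the height, the blind forecast of 30.0 kcal/mol for the barrier in electronic energy above the minimum at the reactant end of the path at ωB97M-V/def2-TZVP//B3LYP-D3(BJ)/def2-SVP in the gas phase lies 28.4 kcal/mol under the calculated value.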